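The question is how high the barrier of the step `N#CCS(=O)(=O)[N:7]=[S@@:8](c1ccccc1)[CH2:5][CH:2]=[CH2:1]>>N#CCS(=O)(=O)[N:7]([CH2:1][CH:2]=[CH2:5])[S:8]c1ccccc1` stands, how long its two changing bonds are at the transition state, and where on the path that transition state lies.

The forecaster thought that both partial bonds at the transition state would be long. The step drawn here, read from left to right, is a [2,3] rearrangement of an allyl sulfilimine to an N-allyl sulfenamide. In the drawn reactant S8 bears the phenyl ring and the allyl chain, attached through C5, and is doubly bonded to N7, which carries the sulfonyl group with its cyanomethyl tail. C1 is the far alkene end of that chain. C1-N7 forms and C5-S8 breaks. C2-C5 rises to a double bond while C1-C2 and N7-S8 drop to single bonds, so the chain ends up on nitrogen through its other terminus.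

The forecaster reasoned that the sulfur-carbon bond would start out long and that the nitrogen lone pair would attack the alkene end from a distance. It argued that the phenyl ring on sulfur would stabilise the weakening C5-S8 bond, and that breaking of this bond should be well on its way at the transition state. The forecaster argued that the sulfonyl group would make N7 less nucleophilic, which should raise the barrier somewhat. That loss of nucleophilicity should also make bond formation to C1 trail the cleavage at sulfur. The forecaster concluded that the transition state would be central, with the sulfur-carbon bond substantially broken and the nitrogen-carbon bond only partly formed.

The geometry comes first. For the bond that breaks, the path starts with C5-S8 measuring 1.90 Å at the reactant end of the path and reaches C5-S8 measuring 2.41 Å at the transition state. The forecast of 2.40 Å for C5-S8 was 0.01 Å too short, which counts as a hit. The bond that forms stands at C1-N7 measuring 1.49 Å at the product end of the path and C1-N7 measuring 2.31 Å at the transition state. The forecast of 2.20 Å for C1-N7 was 0.11 Å too short, which counts as a hit.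

Next comes the energy of the step. Unless something else is named, an energy here is an electronic energy at ωB97M-V/def2-TZVP on geometries from B3LYP-D3(BJ)/def2-SVP in the gas phase and a barrier is counted from the reactant at its lowest located minimum. The whole step comes to a reaction energy of -16.0 kcal/mol between the reactant and the product, each at its lowest located minimum, in electronic energy at ωB97M-V/def2-TZVP//B3LYP-D3(BJ)/def2-SVP in the gas phase. Reaching the transition state costs a barrier of 19.0 kcal/mol above the reactant at its lowest located minimum, in electronic energy at ωB97M-V/def2-TZVP//B3LYP-D3(BJ)/def2-SVP in the gas phase. The blind forecast of 22.0 kcal/mol for the barrier in electronic energy above the reactant at its lowest located minimum at ωB97M-V/def2-TZVP//B3LYP-D3(BJ)/def2-SVP in the gas phase was 3.0 kcal/mol too high.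

What remains is the look of the transition state. The charges are IAO charges and the bond orders are of Wiberg's kind, in the IAO basis, at B3LYP-D3(BJ)/def2-SVP. The sulfur charge runs from 0.88 e on S8 at the reactant end of the path to 0.60 e on S8 at the transition state. The nitrogen charge runs from -0.98 e on N7 at the reactant end of the path to -0.84 e on N7 at the transition state. For the bonds that form and break, the calculation has C1-N7 with a bond order of 0.27 and C5-S8 with a bond order of 0.37. Within the allyl chain stand C2-C5 with a bond order of 1.43 and C1-C2 with a bond order of 1.53. In terms of progress, C1-N7 has made 27% of its change in bond order, and C5-S8 has made 55% of its change in bond order. On average the two forming and breaking bonds stand at 41% of their change in bond order. C5-S8 is further along than C1-N7 at the transition state. As for the course of the step, along the path the bonds change in one stage. The blind forecast that the transition state would be central holds: the transition state is central.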